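The forecaster could see the drawn structures, the bonds that change, and the level and medium of the question. It could see no number of the calculation: no energy, no distance, no orbital. The step in question is `COc1ccc(/[CH:5]=[N+:4](/C)[O-:7])cc1.N#C[C:9]#[C:3]C#N>>COc1ccc([C@@H:5]2[N:4](C)[O:7][C:3](C#N)=[C:9]2C#N)cc1`. The step drawn here, read from left to right, is a 1,3-dipolar cycloaddition of a nitrone to an alkyne. Partner A is `COc1ccc(/[CH:5]=[N+:4](/C)[O-:7])cc1`, which bears N4, C5 and O7, and partner B is `N#C[C:9]#[C:3]C#N`, which bears C3 and C9.

What does the drawing settle? In partner A, C5 carries a hydrogen and a para-methoxyphenyl ring, N4 carries a methyl group, and O7 stands on N4. In partner B, C3 and C9 each carry a cyano group. C5-C9 forms and O7-C3 forms, and the product holds a five-membered ring of C5, N4, O7, C3 and C9. C5-N4 drops to a single bond. C9-C3, triple in partner B, is drawn double in the product.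

How high should the barrier be? The forecaster reasoned that the two cyano groups would give partner B a very low empty orbital. It reasoned that the para-methoxyphenyl ring would push the filled orbital of partner A upward. The gap between the two should then be unusually small, and the barrier should be low for an addition to a triple bond.

Where on the path should the transition state lie? The forecaster expected a low barrier and an exothermic ring closure to mean an early transition state. Both forming bonds should still be long at that point, and both should stand clear of their final single-bond lengths.

Which of the two should be the shorter? The forecaster argued that carbon-carbon bonding would develop readily at the conjugated benzylic carbon C5. It expected C5-C9 to be somewhat shorter than O7-C3.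

Now the calculation. It locates a saddle point with a single imaginary frequency of 378i cm-1, and the path runs in one stage. C5-C9 makes up 40% of the stretching of the two forming bonds in the imaginary mode, and O7-C3 makes up 60% of the stretching of the two forming bonds in the imaginary mode.

How long are the forming bonds at this point? The optimised structure has a C5-C9 distance of 2.34 Å at the transition state. The forecast of 2.20 Å for C5-C9 turned out 0.14 Å too short, which counts as a hit. The second forming bond comes out with an O7-C3 distance of 1.85 Å. The forecast of 2.26 Å for O7-C3 turned out 0.41 Å too long. The forecast that C5-C9 would be shorter than O7-C3 does not hold. The ring of the product is reached with a C5-C9 distance of 1.53 Å at the product end of the path and an O7-C3 distance of 1.35 Å.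

How far have the bonds come in electronic terms? By bond order is meant the Wiberg bond order in the IAO basis, by charge the IAO charge, at B3LYP-D3(BJ)/def2-SVP. The bond order of C5-C9 at the transition state, 0.25, is smaller than that of O7-C3, 0.46. Beside these stand a bond order of 1.37 for C5-N4 at the transition state, a bond order of 2.12 for C9-C3 and a bond order of 1.15 for N4-O7. The pair of forming bonds shows a synchronicity of 0.76 at the transition state. C5-C9 has made 25% of its change in bond order at the transition state, and O7-C3 has made 41% of its change in bond order. The two forming bonds have made 33% of their change in bond order on average. The blind forecast that the transition state would be early holds: the saddle point is early.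

What passes between the two molecules at that point? Partner A has given up 0.27 e of charge at the transition state.

How high is the climb, then? Unless something else is named, an energy here is an enthalpy at ωB97M-V/def2-TZVP on geometries from B3LYP-D3(BJ)/def2-SVP in the gas phase and a barrier is counted from the separated molecules. The orbitals of the separate molecules enter here. The calculation places the HOMO of partner A at -5.3 eV at B3LYP-D3(BJ)/def2-SVP and the LUMO of partner A at -1.2 eV at B3LYP-D3(BJ)/def2-SVP. The other molecule has the HOMO of partner B at -9.1 eV at B3LYP-D3(BJ)/def2-SVP and the LUMO of partner B at -3.3 eV at B3LYP-D3(BJ)/def2-SVP. The gap from the HOMO of partner A to the LUMO of partner B at B3LYP-D3(BJ)/def2-SVP, 2.0 eV, is smaller than the gap from the HOMO of partner B to the LUMO of partner A at B3LYP-D3(BJ)/def2-SVP, 7.9 eV. The step as a whole comes with a -47.8 kcal/mol reaction energy at ωB97M-V/def2-TZVP//B3LYP-D3(BJ)/def2-SVP in the gas phase, in enthalpy, between the separate, relaxed molecules of the two sides. With the saddle point and the minima on both sides kept as optimised at B3LYP-D3(BJ)/def2-SVP, the barrier in enthalpy above the separated molecules in the gas phase comes to 2.3 kcal/mol at B3LYP-D3(BJ)/def2-SVP, 6.1 kcal/mol at B3LYP-D3(BJ)/def2-TZVP, 4.8 kcal/mol at M06-2X/6-311+G(d,p), 6.3 kcal/mol at ωB97X-D/6-311+G(d,p) and 4.4 kcal/mol at ωB97M-V/def2-TZVP. The blind forecast of 8.0 kcal/mol for the barrier in enthalpy above the separated molecules at ωB97M-V/def2-TZVP//B3LYP-D3(BJ)/def2-SVP in the gas phase turned out 3.6 kcal/mol too high.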